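Two bonds have to be made in `CC(=O)[CH:7]=[N+:3]=[N-:2].C[C:4]#[C:5]c1ccccn1>>CC(=O)[C@H:7]1[N:3]=[N:2][C:5](c2ccccn2)=[C:4]1C`: C7-C4 and N2-C5. No bond is drawn as breaking outright. C7-N3 drops to a single bond. C4-C5 is drawn triple among the reactants and double in the product. C7 carries the acetyl group, C4 the methyl group, C5 the pyridine ring. So C7, N3, N2, C5 and C4 close a ring of five atoms.

The step drawn here, read from left to right, is a 1,3-dipolar cycloaddition of a diazo compound to an alkyne.

I have the step. Now I ask how high its barrier is. Which kind of energy do I quote? From which zero do I count? I fix my convention: here the level is ωB97M-V/def2-TZVP//B3LYP-D3(BJ)/def2-SVP in the gas phase, energies are told in electronic energy and a barrier is measured from the separated molecules, save where something else is named. The calculation gives a barrier of 18.6 kcal/mol at ωB97M-V/def2-TZVP//B3LYP-D3(BJ)/def2-SVP in the gas phase, in electronic energy, above the separated molecules. That is my reference, and I go through the kinds one by one.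

Zero-point energy is the vibrational energy that a molecule keeps even in its lowest vibrational state. With that term in place I write a barrier of 19.8 kcal/mol at ωB97M-V/def2-TZVP//B3LYP-D3(BJ)/def2-SVP in the gas phase, in electronic energy with zero-point energy, above the separated molecules. Enthalpy comes next, and I write a barrier of 19.2 kcal/mol at ωB97M-V/def2-TZVP//B3LYP-D3(BJ)/def2-SVP in the gas phase, in enthalpy, above the separated molecules. Now free energy, with harmonic modes: I note a barrier of 33.3 kcal/mol at ωB97M-V/def2-TZVP//B3LYP-D3(BJ)/def2-SVP in the gas phase, in free energy (harmonic, 1 atm), above the separated molecules. I switch the low modes to Grimme's treatment and note a barrier of 33.9 kcal/mol at ωB97M-V/def2-TZVP//B3LYP-D3(BJ)/def2-SVP in the gas phase, in free energy (low modes after Grimme, 1 atm), above the separated molecules. The standard state is my last dial. With harmonic modes I take a barrier of 31.4 kcal/mol at ωB97M-V/def2-TZVP//B3LYP-D3(BJ)/def2-SVP in the gas phase, in free energy (harmonic, 1 M), above the separated molecules. With Grimme's low modes I take a barrier of 32.0 kcal/mol at ωB97M-V/def2-TZVP//B3LYP-D3(BJ)/def2-SVP in the gas phase, in free energy (low modes after Grimme, 1 M), above the separated molecules.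

Now I move to the zero. Where else can the count start for two partners? I take electronic energy again, and from the complex I get a barrier of 27.5 kcal/mol at ωB97M-V/def2-TZVP//B3LYP-D3(BJ)/def2-SVP in the gas phase, in electronic energy, above the complex of the two partners. In free energy, from that same complex, I get a barrier of 29.4 kcal/mol at ωB97M-V/def2-TZVP//B3LYP-D3(BJ)/def2-SVP in the gas phase, in free energy (harmonic, 1 atm), above the complex of the two partners. How far apart do the two zeros lie? Counted from the complex of the two partners the barrier in electronic energy at B3LYP-D3(BJ)/def2-SVP in the gas phase is 12.0 kcal/mol higher than counted from the separated molecules. Keep basis-set superposition in mind: with a double-zeta basis, partners that sit close use each other's basis functions, so the complex and the saddle point both come out a few kcal/mol too low relative to the separated molecules.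

Last I ask where the step leads. The step shows a -39.1 kcal/mol reaction energy at ωB97M-V/def2-TZVP//B3LYP-D3(BJ)/def2-SVP in the gas phase, in electronic energy, between the minima at the two ends of the path. I also note a -32.4 kcal/mol reaction energy at B3LYP-D3(BJ)/def2-SVP in the gas phase, in electronic energy, between the minima at the two ends of the path.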